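Bonds to make and break, read off the drawing: `C1COC(/[CH:3]=[S+:5]/[O-:6])O1.CC(=O)[C:4]#[CH:8]>>CC(=O)[C:4]1=[CH:8][O:6][S:5][C@H:3]1C1OCCO1`. C3-C4 forms. O6-C8 forms. C3-S5 drops to a single bond. C4-C8 goes from a triple to a double bond. The product holds a new ring of five atoms: C3, C4, C8, O6 and S5. The acetyl group stays on C4, and the ring with two oxygens stays on C3. The formal charges on S5 and O6 are gone in the product.

As drawn, from left to right, this step is a 1,3-dipolar cycloaddition of a sulfine (a thiocarbonyl oxide) to an alkyne.

Now the saddle point between these two ends. I want a height for it. Is there one height? What kind of energy do I mean? Where do I count from? I take these questions in turn, and I fix my convention before I write any value. Unless something else is named, an energy here is an electronic energy at ωB97M-V/def2-TZVP on geometries from B3LYP-D3(BJ)/def2-SVP in the gas phase, and a barrier is counted from the separated molecules. The calculation gives a barrier in electronic energy above the separated molecules at ωB97M-V/def2-TZVP//B3LYP-D3(BJ)/def2-SVP in the gas phase that comes to 16.1 kcal/mol. That is my reference value.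

Now I walk through the kinds of energy, one at a time. Zero-point energy is the vibrational energy that a molecule keeps even in its lowest state. With it included, I write down a barrier in electronic energy with zero-point energy above the separated molecules at ωB97M-V/def2-TZVP//B3LYP-D3(BJ)/def2-SVP in the gas phase that comes to 17.3 kcal/mol. Next I have a barrier in enthalpy above the separated molecules at ωB97M-V/def2-TZVP//B3LYP-D3(BJ)/def2-SVP in the gas phase that comes to 16.8 kcal/mol. The harmonic treatment gives a barrier in free energy (harmonic, 1 atm) above the separated molecules at ωB97M-V/def2-TZVP//B3LYP-D3(BJ)/def2-SVP in the gas phase that comes to 30.2 kcal/mol. Treating the low modes after Grimme, I get a barrier in free energy (low modes after Grimme, 1 atm) above the separated molecules at ωB97M-V/def2-TZVP//B3LYP-D3(BJ)/def2-SVP in the gas phase that comes to 31.0 kcal/mol. I turn to the other standard state. The harmonic count there stands at a barrier in free energy (harmonic, 1 M) above the separated molecules at ωB97M-V/def2-TZVP//B3LYP-D3(BJ)/def2-SVP in the gas phase that comes to 28.3 kcal/mol. The count with the low modes after Grimme stands at a barrier in free energy (low modes after Grimme, 1 M) above the separated molecules at ωB97M-V/def2-TZVP//B3LYP-D3(BJ)/def2-SVP in the gas phase that comes to 29.1 kcal/mol.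

Where does the count begin? Two zeros are on offer. Counted from the complex of the two partners the barrier in electronic energy at B3LYP-D3(BJ)/def2-SVP in the gas phase is 9.9 kcal/mol higher than counted from the separated molecules. The depth of the complex is no sharp number here: in a double-zeta basis close partners borrow each other's basis functions, and that lowers both the complex and the transition state by a few kcal/mol against the separated molecules. In electronic energy I find a barrier in electronic energy above the complex of the two partners at ωB97M-V/def2-TZVP//B3LYP-D3(BJ)/def2-SVP in the gas phase that comes to 22.3 kcal/mol. The harmonic free-energy count from that zero is a barrier in free energy (harmonic, 1 M) above the complex of the two partners at ωB97M-V/def2-TZVP//B3LYP-D3(BJ)/def2-SVP in the gas phase that comes to 24.7 kcal/mol.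

Last, where the step leads. The step ends with a reaction energy in electronic energy between the minima at the two ends of the path at ωB97M-V/def2-TZVP//B3LYP-D3(BJ)/def2-SVP in the gas phase that comes to -58.1 kcal/mol. It also carries a reaction energy in electronic energy between the minima at the two ends of the path at B3LYP-D3(BJ)/def2-SVP in the gas phase that comes to -68.7 kcal/mol.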